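`FC(F)(F)[C:7]1=[CH:5][C@H:1]2O[C@@H:2]1[CH:8]=[CH:3]2`

The reactant carries a single substituent, the trifluoromethyl group, and it sits on C7, an alkene carbon bonded directly to the bridgehead C2. Every other carbon of the skeleton bears one hydrogen: the bridgeheads C1 and C2, the alkene carbon C5, and the two carbons C3 and C8 of the second alkene. The step as drawn is `FC(F)(F)[C:7]1=[CH:5][C@H:1]2O[C@@H:2]1[CH:8]=[CH:3]2>>FC(F)(F)[c:7]1[cH:5][cH:1]o[cH:2]1.[CH:3]#[CH:8]`. The step drawn here, read from left to right, is a retro-Diels-Alder loss of an alkyne from a 7-oxanorbornadiene to a furan.

Three bridges join C1 and C2 in the reactant: a single oxygen atom, a two-carbon bridge through C5 and C7, and a two-carbon bridge through C8 and C3. Each carbon bridge is drawn with a double bond. Counted as drawn, the six carbon atoms of the skeleton form a six-membered ring, and the oxygen bridge divides it into two five-membered rings. The two bridgeheads differ in their neighbours. C1 is bonded to C5, which bears a hydrogen, whereas C2 is bonded to C7, which bears the trifluoromethyl group. The bridge through C8 and C3 carries hydrogens alone. No atom in the reactant or the products bears a formal charge.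

Two bonds break in this step, C1-C3 and C2-C8, and no bond forms between atoms that were unbonded in the reactant. Loss of these two links releases the bridge through C8 and C3 as a separate molecule with one hydrogen on each carbon, and C8-C3 rises to a triple bond. The remaining fragment reorganises its bonding around the oxygen. C1-C5 rises to a double bond, C7-C2 rises to a double bond, and C5-C7 drops to a single bond. The oxygen stays attached to C1 and C2, and these two atoms, each still holding its hydrogen, become the carbons of the furan ring that flank the oxygen. C5 and C7 complete that ring. The trifluoromethyl group stays on C7, now a ring carbon between C2 and C5. Six bonds thus change in all: two break and four change their order.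

Energies are electronic, at B3LYP-D3(BJ)/def2-SVP in the gas phase, counted from the minimum at the reactant end of the path; how far a bond has come means the share made of its change in Wiberg bond order between the path's two ends. 36.7 kcal/mol is the barrier, +10.2 kcal/mol the reaction energy. The saddle point in numbers: C1-C3 2.19 Å (bond order 0.38) and C2-C8 2.11 Å (bond order 0.41). On the mean the two breaking bonds have come 59% of their way at the saddle point; the 90 steps of its class computed alike show a median of 60%, eight of ten between 59% and 62%: this step lies at the lower edge of that span, within a point of its end. Of these steps the half with a reaction energy of +11.2 kcal/mol or under has its saddle points at a median of 60%, the other half at 61%: within a point of each other: in this class the two halves do not part; this step is of the less uphill half. Three classes computed alike, in the order of their median reaction energies, each with that median and with the median of how far the bonds have come at its saddle points: 3,848 steps of the kind a Diels-Alder reaction: -34.9 kcal/mol, 35%; 36 steps of the kind a transfer of two hydrogens from an amine borane to an imine: -19.1 kcal/mol, 38%; this step's own class, 90 steps: +11.2 kcal/mol, 60%. Within 2 points of the median of this step's class: there lie eight of ten or more of its steps, and so much a next step of the class has to allow for.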